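In `CC(=O)[N-:5][N+:2](C)=[CH2:4]`, N5 bears an acetyl group and a formal negative charge, and its neighbour N2 bears a methyl group and a formal positive charge. The two charges cancel, and the molecule is neutral overall. N2 is doubly bonded to C4, a methylene end with two hydrogens and no other substituent. The second molecule, `C[C:3]#[C:8]CC#N`, is an open chain with a carbon-carbon triple bond between C3 and C8. C3 bears a methyl group, and C8 bears a cyanomethyl group, whose cyano group stands one carbon away from the triple bond. The chain of C4, N2 and N5 reacts through its two ends with the two carbons of the triple bond. Two bonds form: C4-C8 joins the methylene end to the carbon with the cyanomethyl group, and N5-C3 joins the acetylated nitrogen to the carbon with the methyl group. C4-N2 drops to a single bond, and C8-C3 drops to a double bond. The product `CC(=O)[N:5]1[N:2](C)[CH2:4][C:8](CC#N)=[C:3]1C` holds a new five-membered ring with one carbon-carbon double bond and no formal charges. C4 is now a saturated ring carbon with two hydrogens, and C3 and C8 are the two ring atoms of the double bond.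

For this reaction's class there is a card (the numbers of one class's reactions, counted together), made from 30 reactions that we computed ourselves; as drawn, each is a 1,3-dipolar cycloaddition of an azomethine imine to an alkyne; these reactions all pair an azomethine imine with ethyne or a disubstituted alkyne. The setting: electronic energy, ωB97M-V/def2-TZVP//B3LYP-D3(BJ)/def2-SVP, the gas phase; a barrier is measured from the separated molecules. The card's barriers have a median of 11.4 kcal/mol; eight of ten lie between 8.5 kcal/mol and 13.8 kcal/mol. With each member left out in turn, the median of the others misses its barrier by 1.9 kcal/mol on the mean and comes within two kcal/mol for 53% of them. Made without this reaction, the estimate is 11.3 kcal/mol. This reaction's barrier from the calculation itself is 13.7 kcal/mol. Among the card's barriers this one lies at the upper edge of the span that holds eight of ten, within 0.1 kcal/mol of that end. The estimate stands 2.4 kcal/mol too low, which is larger than the 1.9 kcal/mol that the card errs by on the mean. At the saddle point, C4-C8: between 2.11 Å and 2.28 Å in eight of ten of the card's reactions, 2.17 Å by the card's estimate, 2.17 Å in the calculation; N5-C3: between 2.30 Å and 2.55 Å in eight of ten of the card's reactions, 2.40 Å by the card's estimate, 2.39 Å in the calculation.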